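Let us put both molecules on the board and stay at the reactant end of the path for a while. Here is the whole step, left to right: `FC(F)[C:1]#[N+:2][S-:8].C[C:3](C)=[CH:5]c1ncco1>>C[C:3]1(C)[S:8][N:2]=[C:1](C(F)F)[C@H:5]1c1ncco1`. As drawn, from left to right, this step is a 1,3-dipolar cycloaddition of a nitrile sulfide to an alkene.

Take the nitrile sulfide, `FC(F)[C:1]#[N+:2][S-:8]`. Its three reacting atoms form a short chain, C1, N2 and S8, with S8 at the far end. C1 carries a difluoromethyl group and is drawn with a triple bond to N2. N2 carries the formal positive charge and S8 the formal negative charge.

Now the alkene, `C[C:3](C)=[CH:5]c1ncco1`. Its double bond lies between C3 and C5, and it carries no formal charge. C3 bears two methyl groups. C5 bears one hydrogen and a five-membered ring with one oxygen and one nitrogen in it, attached through the ring carbon that lies between those two atoms.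

Next we read across the arrow. Two bonds form: C1-C5 and S8-C3. So the two ends of the chain each meet one carbon of the alkene: C1 meets C5, the carbon with the ring, and S8 meets C3, the carbon with the two methyl groups. C5-C3 drops to a single bond. C1-N2 is drawn triple on the left and double on the right. The product, `C[C:3]1(C)[S:8][N:2]=[C:1](C(F)F)[C@H:5]1c1ncco1`, holds a new five-membered ring made of one sulfur, one nitrogen and three carbons, and its formal charges are gone. C3 now holds S8 and both methyl groups, while C5 holds C1, the hydrogen and the ring it came with.

What is open? Where along the path does the transition state lie, and how high does it stand? How many stages does the path have? Where does each of the two new bonds reach half of its change?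

We need our conventions for the numbers. The level is B3LYP-D3(BJ)/def2-SVP in the gas phase and the energies are given in electronic energy, unless something else is named; a barrier is counted from the complex of the two partners. The bond orders are of Wiberg's kind, in the IAO basis.

We step onto the path and watch the two contacts, C1-C5 and S8-C3, for length and for bond order. In the calculation, 24% into the stretch of the path in which the bonds change, the electronic energy at B3LYP-D3(BJ)/def2-SVP in the gas phase stands at 14.0 kcal/mol above the complex of the two partners; C1-C5 is 2.32 Å long (bond order 0.18), S8-C3 is 2.83 Å long (0.17).

Now we look for the top of the climb. Where does the transition state lie? The transition state lies at 34% of the stretch of the path in which the bonds change. What do the changing bonds say of that place? Judged by how far the bond changes have come, the transition state is early. And how high is the top? The calculation finds a 15.0 kcal/mol barrier in electronic energy above the complex of the two partners at B3LYP-D3(BJ)/def2-SVP in the gas phase. Beside it stands a 16.3 kcal/mol barrier in electronic energy above the complex of the two partners at ωB97M-V/def2-TZVP//B3LYP-D3(BJ)/def2-SVP in the gas phase.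

How many stages are there? The path runs in one stage. And where does each new bond stand at half of its change? C1-C5 reaches half of its change at 46% of the stretch of the path in which the bonds change, and S8-C3 reaches half of its change at 50% of that stretch.

We go on past the top and look at the same two contacts once again, for length and for bond order. On the computed path, 74% into the stretch of the path in which the bonds change, the electronic energy at B3LYP-D3(BJ)/def2-SVP in the gas phase stands at 5.0 kcal/mol below the complex of the two partners; C1-C5 is 1.67 Å long (bond order 0.85), S8-C3 is 2.40 Å long (0.70).

At 74% of that stretch the path is not yet at its end: the energy there lies 26.7 kcal/mol above the minimum at the product end of the path. The calculation gives a reaction energy in electronic energy between the minima at the two ends of the path at B3LYP-D3(BJ)/def2-SVP in the gas phase that comes to -31.7 kcal/mol. B3LYP-D3(BJ)/def2-SVP puts this step's reaction energy too high: on the same geometries ωB97M-V/def2-TZVP gives -45.1 kcal/mol.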